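`CC(=O)[N-:1][N+:7](C)=[CH2:4].CC[C:9]#[CH:2]`

Which bonds have to be made and broken, among N1, N7, C4, C2 and C9, on going across `CC(=O)[N-:1][N+:7](C)=[CH2:4].CC[C:9]#[CH:2]>>CC[C:9]1=[CH:2][CH2:4][N:7](C)[N:1]1C(C)=O`? The step drawn here, read from left to right, is a 1,3-dipolar cycloaddition of an azomethine imine to an alkyne.

What does the azomethine imine bring to the reaction? `[CH2:4]=[N+:7](C)[N-:1]C(C)=O` has a chain of three reacting atoms: N1, N7 and C4. N1 is an end of this chain, with a formal negative charge and an acetyl group. N7 is the middle atom, with a formal positive charge and a methyl group. It is double-bonded to C4, a methylene carbon at the other end of the chain.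

What does the alkyne bring? `[CH:2]#[C:9]CC` is a terminal alkyne of four carbons. C2 is its terminal carbon and bears one hydrogen. C9 is its internal alkyne carbon and bears an ethyl group. A triple bond joins these two atoms.

Which end meets which? The methylene carbon C4 meets the terminal carbon C2, and the acetyl-bearing N1 meets the ethyl-bearing C9. Two bonds form, C4-C2 and N1-C9, and no bond breaks. C4-N7 drops to a single bond, and C2-C9 drops to a double bond.

What is new in the product? `CC[C:9]1=[CH:2][CH2:4][N:7](C)[N:1]1C(C)=O` holds a five-membered ring with two neighbouring nitrogens and one carbon-carbon double bond. N1 and N7 are now neutral and keep their acetyl and methyl groups. C4 is now a ring methylene, C2 a ring carbon with one hydrogen, and C9 a ring carbon with the ethyl group.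

Electronic energies in the gas phase, barriers from the separated molecules; both levels on geometries from B3LYP-D3(BJ)/def2-SVP. This step's barrier is 15.6 kcal/mol at B3LYP/def2-SVP and 8.1 kcal/mol at B3LYP-D3(BJ)/def2-SVP: it moves by -7.5 kcal/mol. Its class, 53 steps computed alike, has a median of -7.6 kcal/mol for that change, with eight of ten from -9.3 kcal/mol to -6.8 kcal/mol: this step lies inside that span. For a next step of this class computed alike: add the class's median to the barrier at B3LYP/def2-SVP and allow for 1.7 kcal/mol: in eight of ten or more of these steps the sum lay that near the barrier at B3LYP-D3(BJ)/def2-SVP. This step's own sum, 8.0 kcal/mol, misses its barrier at B3LYP-D3(BJ)/def2-SVP by 0.1 kcal/mol: within the allowance; without the median added the miss is 7.5 kcal/mol; this step is itself among the 53 steps counted.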